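Let us put the reaction on the board: `[BH3-:8][NH3+:7].C[C:3](C)=[N:6]c1ccc(C#N)cc1>>[BH2:8][NH2:7].C[CH:3](C)[NH:6]c1ccc(C#N)cc1`. The molecule `[BH3-:8][NH3+:7]` offers H8 on B8 and H7 on N7. The imine `C[C:3](C)=[N:6]c1ccc(C#N)cc1` carries two methyl groups on C3 and a 4-cyanophenyl group on N6. Its counterpart `COC(=O)C[N:6]=[C:3](C)C` keeps the two methyl groups on C3 and has a (methoxycarbonyl)methyl group on N6, with the ester group one carbon away from N6. The one change stands directly on N6, a reacting atom. In both reactions H7-N6 and H8-C3 form, while H7-N7 and B8-H8 break, and C3-N6 drops to a single bond.

The forecaster reasoned that delivery of H8 to C3 would be the more demanding half of the step. It argued that anything making C3 more electrophilic should ease that half. The forecaster pictured the 4-cyanophenyl ring conjugated with the carbon-nitrogen double bond, with the cyano group pulling electron density through the ring. It reasoned that negative charge building on N6 would spread onto the ring and the cyano group. The forecaster judged that the ester would withdraw only inductively through a saturated carbon. It concluded that the 4-cyanophenyl member would have the lower barrier, and it guessed a definite gap between the two.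

Barriers are counted from the separated molecules; unless something else is named they are given in electronic energy, in the gas phase, at ωB97M-V/def2-TZVP//B3LYP-D3(BJ)/def2-SVP. As for the direction in the calculation, the blind forecast that the 4-cyanophenyl member would have the lower barrier does not hold: the barrier in electronic energy above the separated molecules at ωB97M-V/def2-TZVP//B3LYP-D3(BJ)/def2-SVP in the gas phase for the (methoxycarbonyl)methyl member, 10.8 kcal/mol, is lower than that for the 4-cyanophenyl member, 14.7 kcal/mol. The size of the gap comes next: the blind forecast of 2.5 kcal/mol for the gap by which the 4-cyanophenyl member would lie below the other, both barriers taken in electronic energy above the separated molecules at ωB97M-V/def2-TZVP//B3LYP-D3(BJ)/def2-SVP in the gas phase, came out 6.4 kcal/mol too large. Going from one member to the other, the barrier in electronic energy above the separated molecules at ωB97M-V/def2-TZVP//B3LYP-D3(BJ)/def2-SVP in the gas phase of the 4-cyanophenyl member lies 3.9 kcal/mol above that of the (methoxycarbonyl)methyl member.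

We now turn to the transition states, and for talk of progress we note that the bond orders are of Wiberg's kind, in the IAO basis, at B3LYP-D3(BJ)/def2-SVP. The group stands on N6. The bond we ask about next is H7-N6, and H7-N6 at the transition state of the 4-cyanophenyl member, 1.37 Å, is longer than that bond at the transition state of the (methoxycarbonyl)methyl member, 1.32 Å. We stay with H7 and look at H7-N7: H7-N7 at the transition state of the (methoxycarbonyl)methyl member, 1.27 Å, is longer than that bond at the transition state of the 4-cyanophenyl member, 1.22 Å. Then we cross to C3, where H8-C3 at the transition state of the (methoxycarbonyl)methyl member, 1.56 Å, is longer than that bond at the transition state of the 4-cyanophenyl member, 1.50 Å. For B8-H8 and the overall progress, the two members are about the same in the B8-H8 distance, the mean share of their change in bond order that the four forming and breaking bonds have made and the synchronicity, all at the transition state. Inside each member we can compare the bonds with one another. At the transition state of the 4-cyanophenyl member, H7-N6, H8-C3, H7-N7 and B8-H8 are about equally far along. For the other member, at the transition state of the (methoxycarbonyl)methyl member, H7-N7 and H7-N6 are about equally far along, and at the transition state of the (methoxycarbonyl)methyl member, B8-H8 and H8-C3 are about equally far along. As to the place on the path, the transition state is early in both members.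

Now we look at where the step ends: the reaction energy in electronic energy between the separate, relaxed molecules of the two sides at ωB97M-V/def2-TZVP//B3LYP-D3(BJ)/def2-SVP in the gas phase for the (methoxycarbonyl)methyl member, -28.7 kcal/mol, and that for the 4-cyanophenyl member, -29.6 kcal/mol, are about the same. We also have a second pair of barriers on the board: the barrier in electronic energy above the separated molecules at B3LYP-D3(BJ)/def2-SVP in the gas phase for the (methoxycarbonyl)methyl member, 1.7 kcal/mol, is lower than that for the 4-cyanophenyl member, 6.2 kcal/mol. And the H8-C3 distance at the transition state, does it go along with the barrier in this pair?

In this pair the lower barrier in electronic energy above the separated molecules at ωB97M-V/def2-TZVP//B3LYP-D3(BJ)/def2-SVP in the gas phase goes with the longer H8-C3 distance at the transition state.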